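`C[BH-:6](C)[N+:7](c1ccccc1F)=[CH2:3]`

The bonds to be made and broken are H6-C3, which forms, and B6-H6, which breaks, in the reaction `C[BH-:6](C)[N+:7](c1ccccc1F)=[CH2:3]>>C[B:6](C)[N:7](c1ccccc1F)[CH3:3]`. The step drawn here, read from left to right, is a hydride shift from boron to carbon in the Lewis adduct of a borane and an imine. The step starts from the Lewis adduct of the borane and the imine, and the B-N bond stays; the saddle point and the path are computed here for that adduct alone, in the gas phase. In the reactant, B6 is four-coordinate and carries the formal negative charge; its four substituents are two methyl groups, the hydrogen H6 and N7. N7 carries the formal positive charge and has three bonded partners: B6 by a single bond, the methylene carbon C3 by a double bond, and a phenyl ring by a single bond. That ring bears a fluorine on the carbon next to the one bonded to N7. C3 bears two hydrogens and no other substituent beyond N7. In the product, C3 has gained H6 as its third hydrogen and is a methyl group on N7, and C3-N7 drops to a single bond. B6 is three-coordinate, with two methyl groups and N7 as its substituents, and the product carries no formal charges. B3LYP-D3(BJ)/def2-SVP, gas phase, for energies, geometries and harmonic frequencies alike; in this class one molecule passes through the saddle point, and both barriers count from the reactant at its lowest located minimum. The zero-point energy is the vibrational energy left at absolute zero; the saddle point's share less the starting point's is added to the electronic barrier. The correction of -1.4 kcal/mol carries this step's electronic barrier, 24.1 kcal/mol, to the barrier with zero-point energy, 22.7 kcal/mol. In the 108 steps counted for this class the median correction is -1.4 kcal/mol, four in five from -1.7 kcal/mol to -0.9 kcal/mol; this step's correction lies inside that range. With 1.4 kcal/mol taken off, the electronic barrier met the barrier with zero-point energy within 0.5 kcal/mol in at least four of five counted steps; the same serves for a further step of the class. For this step the median correction gives 22.7 kcal/mol, the computed barrier 22.7 kcal/mol: a gap of 0.0 kcal/mol, inside the margin.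

How often such an estimate holds was counted on some computed cases of the class; for further cases it may hold less often.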